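Let us begin with the reactant, `CS[C:8](=[S:9])[O:1][C@@:7]1(C(=O)N(C)C)CC[CH2:5]1`. C7 is a carbon of a four-membered ring, and it carries two groups: a dimethylamide group and O1. O1 leads on to C8, which bears S9 as a doubly bonded sulfur and also a second sulfur with a methyl group. Right next to C7 in the ring stands C5, and C5 bears H5.

The whole step on the board is `CS[C:8](=[S:9])[O:1][C@@:7]1(C(=O)N(C)C)CC[CH2:5]1>>CS[C:8]([SH:9])=[O:1].CN(C)C(=O)[C:7]1=[CH:5]CC1`. As drawn, from left to right, this step is a Chugaev elimination.

Reading the drawing, H5-S9 forms, while H5-C5 and C7-O1 break. C5-C7 rises to a double bond. O1-C8 rises to a double bond, and C8-S9 drops to a single bond. At the transition state, H5, S9, C8, O1, C7 and C5 form a ring of six atoms.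

How high does that saddle point stand? And when we say "the barrier", which number do we mean?

We need a convention to start from: unless the sentence names something else, read every energy as electronic energy at ωB97M-V/def2-TZVP on geometries from B3LYP-D3(BJ)/def2-SVP in the gas phase and every barrier as measured from the reactant at its lowest located minimum. The calculation finds a 38.2 kcal/mol barrier at ωB97M-V/def2-TZVP//B3LYP-D3(BJ)/def2-SVP in the gas phase, in electronic energy, above the reactant at its lowest located minimum.

Now we walk through the kinds of energy for this one saddle point. Zero-point energy comes next, and we write a 34.1 kcal/mol barrier at ωB97M-V/def2-TZVP//B3LYP-D3(BJ)/def2-SVP in the gas phase, in electronic energy with zero-point energy, above the reactant at its lowest located minimum. Enthalpy brings us to a 34.3 kcal/mol barrier at ωB97M-V/def2-TZVP//B3LYP-D3(BJ)/def2-SVP in the gas phase, in enthalpy, above the reactant at its lowest located minimum. Free energy puts on the board a 33.3 kcal/mol barrier at ωB97M-V/def2-TZVP//B3LYP-D3(BJ)/def2-SVP in the gas phase, in free energy (harmonic, 1 atm), above the reactant at its lowest located minimum.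

The treatment of low modes after Grimme gives each vibration an entropy between that of a harmonic oscillator and that of a free rotor, and the softer the vibration, the closer to the rotor, while zero-point energy and enthalpy stay harmonic. With those low modes, we have a 33.7 kcal/mol barrier at ωB97M-V/def2-TZVP//B3LYP-D3(BJ)/def2-SVP in the gas phase, in free energy (low modes after Grimme, 1 atm), above the reactant at its lowest located minimum.

The standard state is the last thing to change on this list. The harmonic treatment now stands at a 33.3 kcal/mol barrier at ωB97M-V/def2-TZVP//B3LYP-D3(BJ)/def2-SVP in the gas phase, in free energy (harmonic, 1 M), above the reactant at its lowest located minimum. The low-mode treatment stands at a 33.7 kcal/mol barrier at ωB97M-V/def2-TZVP//B3LYP-D3(BJ)/def2-SVP in the gas phase, in free energy (low modes after Grimme, 1 M), above the reactant at its lowest located minimum.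

Let us go back to electronic energy, keep the geometries and change the level. On the geometries optimised at B3LYP-D3(BJ)/def2-SVP, the saddle point's and those of the minima on both sides, the barrier in electronic energy above the reactant at its lowest located minimum in the gas phase comes to 30.7 kcal/mol at B3LYP-D3(BJ)/def2-SVP, 40.2 kcal/mol at M06-2X/def2-TZVP, 33.5 kcal/mol at PBE0-D3(BJ)/def2-SVP and 38.2 kcal/mol at ωB97M-V/def2-TZVP.

Now we take the shifts one at a time. From B3LYP-D3(BJ)/def2-SVP to PBE0-D3(BJ)/def2-SVP//B3LYP-D3(BJ)/def2-SVP the barrier, counted from the reactant at its lowest located minimum, rises by 2.8 kcal/mol; both barriers are in electronic energy in the gas phase. Likewise, from B3LYP-D3(BJ)/def2-SVP to M06-2X/def2-TZVP//B3LYP-D3(BJ)/def2-SVP the barrier, counted from the reactant at its lowest located minimum, rises by 9.5 kcal/mol; both barriers are in electronic energy in the gas phase.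

Where does the step lead? We write down a reaction energy of 2.6 kcal/mol at B3LYP-D3(BJ)/def2-SVP in the gas phase, in electronic energy, between the minima at the two ends of the path. The calculation ends on a reaction energy of 4.0 kcal/mol at ωB97M-V/def2-TZVP//B3LYP-D3(BJ)/def2-SVP in the gas phase, in electronic energy, between the minima at the two ends of the path.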